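An allyl group on the nitrogen of one molecule and a trifluoromethyl group on an alkene carbon of the other are the substituents beside the reacting atoms in `C=CC[N+:9](=[CH2:7])[O-:1].FC(F)(F)[CH:5]=[CH2:3]>>C=CC[N:9]1[CH2:7][C@H:5](C(F)(F)F)[CH2:3][O:1]1`. The step drawn here, read from left to right, is a 1,3-dipolar cycloaddition of a nitrone to an alkene.

The nitrone `C=CC[N+:9](=[CH2:7])[O-:1]` carries three reacting atoms in a row: the methylene carbon C7, the nitrogen N9 and the oxygen O1. C7 is joined to N9 by a double bond and bears two hydrogens. N9 carries the formal positive charge and, as its third substituent, the allyl group, attached through that group's methylene carbon. O1 is bonded to N9 alone and carries the formal negative charge. The carbon-carbon double bond of the allyl group is drawn unchanged on both sides of the arrow.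

The alkene `[CH2:3]=[CH:5]C(F)(F)F` brings two reacting atoms, C5 and C3, linked by a double bond. C3 is a terminal methylene carbon with two hydrogens. C5 bears one hydrogen and the trifluoromethyl group.

Two bonds form, C7-C5 and O1-C3: the methylene end of the nitrone joins the alkene carbon that bears the trifluoromethyl group, and the oxygen joins the terminal methylene carbon of the alkene. C7-N9 drops to a single bond, and so does C5-C3. The product `C=CC[N:9]1[CH2:7][C@H:5](C(F)(F)F)[CH2:3][O:1]1` contains a new five-membered ring of N9, C7, C5, C3 and O1, with neither formal charge left on N9 or O1 and with C5 drawn as a defined stereocentre.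

Counted from the separated molecules: electronic energies, gas phase, geometries from B3LYP-D3(BJ)/def2-SVP throughout. The barrier of this step: 3.1 kcal/mol at B3LYP-D3(BJ)/def2-SVP; 8.2 kcal/mol at ωB97M-V/def2-TZVP; the move, +5.1 kcal/mol. Of its class 299 steps are computed alike: for them that move has a median of +5.3 kcal/mol, and eight of ten lie between +4.1 kcal/mol and +6.8 kcal/mol: this step lies inside that span. Add the class's median to a barrier at B3LYP-D3(BJ)/def2-SVP: in eight of ten or more of these steps the sum lay within 1.5 kcal/mol of the barrier at ωB97M-V/def2-TZVP; on a next step of the class allow for as much. Held against this step: the sum, 8.4 kcal/mol, lies 0.2 kcal/mol from the barrier at ωB97M-V/def2-TZVP, 8.2 kcal/mol: inside the allowance.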